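Look first at what the drawing hands you: `F/[CH:3]=[CH:5]/[CH:9]=[CH2:8].Clc1ccccc1[CH:2]=[O:7]>>F[C@@H:3]1[CH:5]=[CH:9][CH2:8][O:7][C@H:2]1c1ccccc1Cl`. On the chain, C3 carries the fluorine and C8 is a bare methylene end. On the aldehyde, C2 carries the ortho-chlorophenyl ring and O7 is the carbonyl oxygen. Which bonds change? C3-C2 and C8-O7 form, and a six-membered ring closes. C5-C9 rises to a double bond. C3-C5 and C9-C8 drop to a single bond, and C2-O7 drops to a single bond as well.

As drawn, from left to right, this step is a hetero-Diels-Alder reaction of a diene with a heterodienophile.

How high should the climb be? The forecaster reasoned that the fluorine at the end of the diene should deactivate it toward the aldehyde. It reasoned that the ortho-chloro ring should make the carbonyl carbon more electrophilic. The carbonyl should still be a reluctant partner with no Lewis acid present. And the energy of the whole step? The forecaster reasoned that two pi bonds traded for two sigma bonds should release energy. It argued that the strong carbonyl pi bond should make that gain smaller than for an all-carbon pair.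

Now you need a convention. The setting, unless another is named: electronic energy, ωB97M-V/def2-TZVP//B3LYP-D3(BJ)/def2-SVP, the gas phase, with a barrier measured from the separated molecules. The path computed for this step runs through the exo saddle point, though the endo one is lower in energy. For this saddle point, the calculation finds a barrier that comes to 27.6 kcal/mol above the separated molecules, in electronic energy at ωB97M-V/def2-TZVP//B3LYP-D3(BJ)/def2-SVP in the gas phase. As for the height of that climb, the blind forecast of 28.0 kcal/mol for the barrier in electronic energy above the separated molecules at ωB97M-V/def2-TZVP//B3LYP-D3(BJ)/def2-SVP in the gas phase turned out 0.4 kcal/mol too high, which counts as a hit.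

What happens when you change the kind of energy? Take zero-point energy first, and you get a barrier that comes to 29.4 kcal/mol above the separated molecules, in electronic energy with zero-point energy at ωB97M-V/def2-TZVP//B3LYP-D3(BJ)/def2-SVP in the gas phase. Enthalpy brings a barrier that comes to 28.4 kcal/mol above the separated molecules, in enthalpy at ωB97M-V/def2-TZVP//B3LYP-D3(BJ)/def2-SVP in the gas phase. The free energy of activation is the difference in Gibbs free energy between the saddle point and the separated molecules, the quantity that enters a rate. Here the climb comes out as a barrier that comes to 42.7 kcal/mol above the separated molecules, in free energy (harmonic, 1 atm) at ωB97M-V/def2-TZVP//B3LYP-D3(BJ)/def2-SVP in the gas phase. Treat the low modes differently and you reach a barrier that comes to 43.6 kcal/mol above the separated molecules, in free energy (low modes after Grimme, 1 atm) at ωB97M-V/def2-TZVP//B3LYP-D3(BJ)/def2-SVP in the gas phase. Change the standard state and you find a barrier that comes to 40.8 kcal/mol above the separated molecules, in free energy (harmonic, 1 M) at ωB97M-V/def2-TZVP//B3LYP-D3(BJ)/def2-SVP in the gas phase. Apply both changes and you have a barrier that comes to 41.7 kcal/mol above the separated molecules, in free energy (low modes after Grimme, 1 M) at ωB97M-V/def2-TZVP//B3LYP-D3(BJ)/def2-SVP in the gas phase.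

And the level of theory? Keep the geometries and change the method. With the saddle point and the minima on both sides kept as optimised at B3LYP-D3(BJ)/def2-SVP, the barrier in electronic energy above the separated molecules in the gas phase comes to 21.6 kcal/mol at B3LYP-D3(BJ)/def2-SVP, 23.3 kcal/mol at M06-2X/6-31G(d), 19.9 kcal/mol at PBE0-D3(BJ)/def2-SVP and 27.6 kcal/mol at ωB97M-V/def2-TZVP. Step by step, from B3LYP-D3(BJ)/def2-SVP to M06-2X/6-31G(d)//B3LYP-D3(BJ)/def2-SVP the barrier, counted from the separated molecules, rises by 1.7 kcal/mol; both barriers are in electronic energy in the gas phase. In the other direction, from B3LYP-D3(BJ)/def2-SVP to PBE0-D3(BJ)/def2-SVP//B3LYP-D3(BJ)/def2-SVP the barrier, counted from the separated molecules, falls by 1.7 kcal/mol; both barriers are in electronic energy in the gas phase.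

Where does the step lead? The path ends at a reaction energy of -22.3 kcal/mol between the minima at the two ends of the path, in electronic energy at ωB97M-V/def2-TZVP//B3LYP-D3(BJ)/def2-SVP in the gas phase. The same path also carries a reaction energy of -17.3 kcal/mol between the minima at the two ends of the path, in electronic energy at B3LYP-D3(BJ)/def2-SVP in the gas phase. The step closes with a reaction energy of -25.3 kcal/mol between the separate, relaxed molecules of the two sides, in electronic energy at ωB97M-V/def2-TZVP//B3LYP-D3(BJ)/def2-SVP in the gas phase. The blind forecast of -18.0 kcal/mol for the reaction energy in electronic energy between the separate, relaxed molecules of the two sides at ωB97M-V/def2-TZVP//B3LYP-D3(BJ)/def2-SVP in the gas phase turned out 7.3 kcal/mol too high.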